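`COC(=O)[C:7]1=[C:5](c2ccccc2F)[CH2:9][N:3]=[N:4][CH2:2]1`

On the ring of the reactant, N3 and N4 are joined by a double bond, and each nitrogen is bonded to a methylene carbon: N3 to C9, N4 to C2. C9 is bonded to C5, which carries the fluorinated aryl group. C2 is bonded to C7, which carries the methyl ester group. C5 and C7 are joined by the ring's carbon-carbon double bond. The step is drawn as `COC(=O)[C:7]1=[C:5](c2ccccc2F)[CH2:9][N:3]=[N:4][CH2:2]1>>COC(=O)[C:7]([C:5](c1ccccc1F)=[CH2:9])=[CH2:2].[N:3]#[N:4]`.

Which bonds have to change? As drawn, from left to right, this step is a retro-Diels-Alder loss of dinitrogen from a 3,6-dihydropyridazine to a diene. C9-N3 and C2-N4 break, and N3 and N4 leave as dinitrogen. C9-C5 and C7-C2 rise to double bonds, and C5-C7 drops to a single bond. The diene that remains keeps the ester group on C7 and the aryl group on C5.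

What should the structures alone lead one to anticipate? The forecaster reasoned that dinitrogen should leave such a ring easily because the new triple bond would be extremely strong and the departing fragment small and stable. The forecaster expected a downhill reaction because dinitrogen would form and two weak carbon-nitrogen single bonds would be traded for a conjugated diene. It reasoned, mistakenly, that the aryl and ester groups would gain conjugation as well; both are already conjugated with the ring's carbon-carbon double bond in the reactant.

How high is the barrier? Unless something else is named, an energy here is an electronic energy at ωB97M-V/def2-TZVP on geometries from B3LYP-D3(BJ)/def2-SVP in the gas phase, and a barrier is counted from the reactant at its lowest located minimum. For the loss of dinitrogen, the calculation gives a barrier of 14.6 kcal/mol in electronic energy above the reactant at its lowest located minimum at ωB97M-V/def2-TZVP//B3LYP-D3(BJ)/def2-SVP in the gas phase. The blind forecast of 29.0 kcal/mol for the barrier in electronic energy above the reactant at its lowest located minimum at ωB97M-V/def2-TZVP//B3LYP-D3(BJ)/def2-SVP in the gas phase lies 14.4 kcal/mol over the calculated value.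

What other numbers belong to this same saddle point? Zero-point energy is the vibrational energy that a molecule retains even in its lowest vibrational state. With that term included, the step faces a barrier of 12.6 kcal/mol in electronic energy with zero-point energy above the reactant at its lowest located minimum at ωB97M-V/def2-TZVP//B3LYP-D3(BJ)/def2-SVP in the gas phase. Enthalpy comes next, with a barrier of 12.8 kcal/mol in enthalpy above the reactant at its lowest located minimum at ωB97M-V/def2-TZVP//B3LYP-D3(BJ)/def2-SVP in the gas phase. The two standard states of the harmonic treatment give a barrier of 12.4 kcal/mol in free energy (harmonic, 1 atm) above the reactant at its lowest located minimum at ωB97M-V/def2-TZVP//B3LYP-D3(BJ)/def2-SVP in the gas phase and a barrier of 12.4 kcal/mol in free energy (harmonic, 1 M) above the reactant at its lowest located minimum at ωB97M-V/def2-TZVP//B3LYP-D3(BJ)/def2-SVP in the gas phase. The treatment of the low modes then gives a barrier of 12.4 kcal/mol in free energy (low modes after Grimme, 1 atm) above the reactant at its lowest located minimum at ωB97M-V/def2-TZVP//B3LYP-D3(BJ)/def2-SVP in the gas phase and a barrier of 12.4 kcal/mol in free energy (low modes after Grimme, 1 M) above the reactant at its lowest located minimum at ωB97M-V/def2-TZVP//B3LYP-D3(BJ)/def2-SVP in the gas phase.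

Where does the step lead? The path ends with a -35.9 kcal/mol reaction energy in electronic energy between the minima at the two ends of the path at ωB97M-V/def2-TZVP//B3LYP-D3(BJ)/def2-SVP in the gas phase. Its two ends also show a -30.7 kcal/mol reaction energy in electronic energy between the minima at the two ends of the path at B3LYP-D3(BJ)/def2-SVP in the gas phase. The separated species show a -33.5 kcal/mol reaction energy in electronic energy between the separate, relaxed molecules of the two sides at ωB97M-V/def2-TZVP//B3LYP-D3(BJ)/def2-SVP in the gas phase. The blind forecast of -52.0 kcal/mol for the reaction energy in electronic energy between the separate, relaxed molecules of the two sides at ωB97M-V/def2-TZVP//B3LYP-D3(BJ)/def2-SVP in the gas phase lies 18.5 kcal/mol under the calculated value.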